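Problem. Take the fragmentation `C=[C:8]([C:3](C)=O)[CH2:7][C:4](N)=O>>C=[C:8]=[CH2:7].C[C:3](=O)[C:4](N)=O`, in which the reactant `C=[C:8]([CH2:7][C:4](N)=O)[C:3](C)=O` gives `C=[C:8]=[CH2:7]` and `C[C:3](=O)[C:4](N)=O`. How high is the barrier, and which of C4-C3 and C3-C8 has changed further at the transition state? The saddle point and the energies are the RGD1 data set's: electronic energies at B3LYP-D3/TZVP in the gas phase, each side as the set optimised it, each molecule on its own. The set assigned the saddle point to this reaction with a trained classifier and reports no path followed from it at a DFT level. Bond orders (Wiberg, IAO basis) and IAO charges are ours, at B3LYP-D3(BJ)/def2-SVP on the set's geometries.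

Solution. Read the structures as drawn. In the reactant the acetyl carbon C3 sits on C8, and the amide carbon C4 sits on the methylene carbon C7 next door. In the products C3 and C4 are bonded to each other. So C4-C3 forms, while C7-C4 breaks and C3-C8 breaks. C7-C8 rises to a double bond. The four reacting atoms form a ring of four at the transition state.

The forecaster reasoned that breaking two carbon-carbon bonds while making only one, in so small a ring of carbons, should cost a great deal. It reasoned that the two carbonyl carbons could bridge more readily than saturated carbons would, and that this should take something off the cost. The forecaster judged C3-C8 to be the stronger of the two breaking bonds, since it joins a vinylic carbon to a carbonyl carbon. It expected C7-C4 to be the more stretched, with the acetyl carbon still gripping C8.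

For the climb, the calculation gives a barrier of 96.7 kcal/mol above the reactant. On that energy, the blind forecast of 100.0 kcal/mol for the barrier lies 3.3 kcal/mol over the calculated value. The balance between the two sides is a reaction energy of 37.7 kcal/mol. The way back has a 59.0 kcal/mol reverse barrier above the separate products.

Now the geometry of the four-atom ring. The optimised saddle point shows lengths of 1.84 Å for C4-C3 and 2.32 Å for C7-C4 and 1.64 Å for C3-C8 at the transition state. For the amide side, the forecast of 2.45 Å for C7-C4 is 0.13 Å longer than the calculated value and counts as a hit. The forecast of 1.95 Å for C3-C8 is 0.31 Å longer than the calculated value.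

How far has each bond changed? In terms of bond order, C4-C3 has made 62% of its change in bond order, and C3-C8 has made 28% of its change in bond order. For the other breaking bond, C7-C4 has made 81% of its change in bond order.

In short: a barrier of 96.7 kcal/mol above the reactant at B3LYP-D3/TZVP; C4-C3 further along than C3-C8 at the transition state.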